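Dear colleague, here is the shape I want to talk through: `c1cc(ccc1CC(O)=O)-c1ccc(NC(C[S:5][c:6]2oc[n:9][c:1]2-[c:2]2[c:4](cc(C)c[cH:8]2)[Cl:3])=O)c(c1)Cl`. Start at the far tail, at the acetic acid group. Its methylene sits on a benzene ring, and that ring is joined at the para position to a second benzene ring. The second ring carries the amide nitrogen opposite that join, with a chlorine on the carbon beside the nitrogen-bearing one. Follow the amide to its carbonyl, on to a methylene, and then to the sulfur S5. This thioether link ends on C6 of a five-membered oxazole ring, which holds its oxygen next to C6 and its nitrogen N9 next to C1. Then comes the last ring, a benzene attached at C2, with a methyl group opposite C2 and the chlorine Cl3 on C4.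

Behind the structures and energies stands a neural network potential, OrbMol v2. The tail stays out of this note; our interest is the single bond C1-C2, which joins the oxazole to the last benzene. The step is a rotation around the bond between two aromatic rings, through the plane. Now look at what flanks that bond. Of the four atoms beside the axis, N9 is bare, C6 bears a sulfur substituent, C8 bears a hydrogen and C4 bears a chlorine. Going through the plane brings C6 past C8 and N9 past C4.

The drawing leaves several things open. How far out of line do the two rings sit at each end, and how far do they come together at the crossing? Does the bond C1-C2 stretch, and do the angles at C2 give way? Which contacts tighten as the neighbours slide past each other? What does the passage cost, and does either form end up below the other?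

Take the overall shape first. The angle between the two ring planes is about 55° in the form it leaves, 19° in the transition state and about 60° in the form it reaches. The torsion C6-C1-C2-C4 measures 162° in the transition state. The axis and its surroundings come next. C1-C2 is 1.47 Å in the form it leaves, 1.48 Å at the saddle and 1.47 Å in the form it reaches. The angle C1-C2-C8 reads 120° at the transition state, against 118° in the form it leaves and 120° in the form it reaches. The potential imitates ωB97M-V/def2-TZVPD. Now the two meeting places. Where C6 passes C8, the nearest approach is S5···H8 at 2.59 Å. Where N9 passes C4, N9···Cl3 closes to 2.92 Å at the saddle. Counting starts at the starting minimum, with gas-phase electronic energy. On that footing the passage costs a barrier of 8.6 kcal/mol. The barrier comes from a single initial conformer. End minus start is 0.5 kcal/mol, too little to call one the lower. The passage with C6 facing C4 was not computed.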